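`COc1ccc(/[C:9](=[N:8]\C)[N:4]=[N+:1]=[N-:2])cc1`

In the structures, a methyl group sits on N8 and a para-methoxyphenyl ring sits on C9, and the azide group is attached to C9 through N4. The step reads `COc1ccc(/[C:9](=[N:8]\C)[N:4]=[N+:1]=[N-:2])cc1>>COc1ccc(-[c:9]2[n:8](C)[n:2][n:1][n:4]2)cc1`. As drawn, from left to right, this step is an azide-tetrazole ring closure. The reactant is an open chain in which C9 carries three substituents and no hydrogen: the aryl ring by a single bond, N8 by a double bond and N4 by a single bond. N8 bears the methyl group and no other substituent. The double bond N8-C9 is configured with the methyl group and the aryl ring on the same side, which places the azide group across from the methyl group. The azide runs N4, N1, N2, with double bonds drawn along the chain, a formal positive charge on the middle atom N1 and a formal negative charge on the end atom N2. The molecule as a whole is neutral. N2 and N8 share no bond in the reactant, and they are the pair that must join: N8-N2 forms. C9-N4, drawn single in the reactant, gains double-bond character, while N8-C9 and N4-N1, drawn double, lose some of theirs. No bond is marked as breaking, and nothing enters or leaves, so reactant and product are isomers. The product holds a new five-membered ring of one carbon and four nitrogen atoms, and its drawing carries no formal charges. Both barriers are electronic energies in the gas phase, counted from the reactant at its lowest located minimum, on geometries from B3LYP-D3(BJ)/def2-SVP. +0.8 kcal/mol: by so much this step's barrier moves from B3LYP-D3(BJ)/def2-SVP, 12.8 kcal/mol, to B3LYP-D3(BJ)/def2-TZVP, 13.6 kcal/mol. In its class, 355 steps computed alike, the same change comes to -0.1 kcal/mol in the median and to between -0.5 kcal/mol and +0.7 kcal/mol in eight of ten: this step lies over the upper end of that span. The class's median move, -0.1 kcal/mol, is small: what counts on a next step of this class computed alike is the allowance: the barrier at B3LYP-D3(BJ)/def2-SVP with the median added came within 0.8 kcal/mol of the barrier at B3LYP-D3(BJ)/def2-TZVP in eight of ten or more of these steps. For this step the sum is 12.7 kcal/mol and the barrier at B3LYP-D3(BJ)/def2-TZVP 13.6 kcal/mol: 0.9 kcal/mol apart, outside the allowance.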